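The question is how high the barrier of the step drawn below lies, how long its changing bonds are at the transition state, and where on the path that transition state stands. The forecaster could see the structures, the bonds that change, the level and the medium, but it could see no number of the calculation.

Drawn out, the step is `C[C@]1(C=O)C[C@H:3]2[CH:8]=[CH:1][C@@H:4]1[C:2](=O)[O:6]2>>O=[C:2]=[O:6].C[C@]1(C=O)C[CH:3]=[CH:8][CH:1]=[CH:4]1`. As drawn, from left to right, this step is a retro-Diels-Alder loss of carbon dioxide from the bicyclic adduct of a 2-pyrone and an alkene.

The reactant has two rings. Its six-membered carbocycle holds one double bond and a quaternary carbon with a methyl group and a formyl group. C8 and C1 carry that double bond. The quaternary carbon stands next to C4 on one side and, through a methylene group, is joined to C3 on the other. A bridge of two atoms links C3 and C4: the ring oxygen O6 sits on C3, and the carbonyl carbon C2 sits on C4. C2 also bears its own carbonyl oxygen.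

Two bonds break as drawn, C4-C2 and C3-O6. C2 and O6 leave with the carbonyl oxygen as carbon dioxide, so O6-C2 rises to a double bond. In the ring, C1-C8 drops to a single bond. C4-C1 rises to a double bond. C8-C3 rises to a double bond. The product ring is a conjugated diene that still carries the methyl and formyl groups on its quaternary carbon.

The forecaster reasoned that the bridge would leave in one step and that the carbocycle would become a conjugated diene. It reasoned that the need to stretch two bonds at once in a rigid cage should raise the barrier. The carbon-oxygen bond was thought to be weaker and more polar than the carbon-carbon bond. The forecaster expected C3-O6 to stretch further than C4-C2, with both clearly beyond normal single-bond lengths. The forecaster judged that both bonds would be broken to a like degree and that the diene would be partly formed, so the transition state should be central on the path.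

For the energies, the level is ωB97M-V/def2-TZVP//B3LYP-D3(BJ)/def2-SVP in the gas phase, the energies are given in electronic energy and a barrier is counted from the reactant at its lowest located minimum, unless something else is named. For the step as a whole, the calculation arrives at a -1.6 kcal/mol reaction energy at ωB97M-V/def2-TZVP//B3LYP-D3(BJ)/def2-SVP in the gas phase, in electronic energy, between the separate, relaxed molecules of the two sides. In the calculation, level after level on the same structures (the saddle point and the minima on both sides, from B3LYP-D3(BJ)/def2-SVP), the barrier in electronic energy above the reactant at its lowest located minimum in the gas phase reads 30.4 kcal/mol at B3LYP-D3(BJ)/def2-SVP, 29.8 kcal/mol at B3LYP-D3(BJ)/6-31G(d), 37.9 kcal/mol at M06-2X/def2-TZVP, 37.6 kcal/mol at ωB97X-D/def2-SVP and 37.3 kcal/mol at ωB97M-V/def2-TZVP. The blind forecast of 32.0 kcal/mol for the barrier in electronic energy above the reactant at its lowest located minimum at ωB97M-V/def2-TZVP//B3LYP-D3(BJ)/def2-SVP in the gas phase lies 5.3 kcal/mol under the calculated value.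

Now the geometry. Take the carbon-carbon bond: the optimised structures have C4-C2 at 1.53 Å at the reactant end of the path and C4-C2 at 1.78 Å at the transition state. The forecast of 2.05 Å for C4-C2 is 0.27 Å longer than the calculated value. The carbon-oxygen bond comes next, with C3-O6 at 1.46 Å at the reactant end of the path and C3-O6 at 2.21 Å at the transition state. The forecast of 2.15 Å for C3-O6 is 0.06 Å shorter than the calculated value and counts as a hit.

For the state of the bonds on the path, charges are IAO charges and bond orders are Wiberg bond orders in the IAO basis, at B3LYP-D3(BJ)/def2-SVP. The calculation places a bond order of 0.60 for C4-C2 at the transition state beside a bond order of 0.25 for C3-O6. The departing fragment shows a bond order of 1.52 for O6-C2. The ring shows a bond order of 1.25 for C4-C1, a bond order of 1.42 for C8-C3 and a bond order of 1.46 for C1-C8. The path has a single stage. Along the path C3-O6 changes before C4-C2. On the breaking bonds, C4-C2 has covered 36% of the way to its product bond order at the transition state, and C3-O6 has covered 72% of the way to its product bond order. The two bonds are thus broken less evenly than the forecaster guessed, with C3-O6 further along. The two breaking bonds have made 54% of their change in bond order on average. The blind forecast that the transition state would be central holds: the saddle point is central.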